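`Br[C:6]([CH:3]=[CH2:7])=[CH2:1].O=C1OCC[C:9]1=[CH2:5]`

Two new bonds have to be made, C7-C9 and C1-C5. No bond is cut outright. The diene `Br[C:6]([CH:3]=[CH2:7])=[CH2:1]` offers its two methylene ends, C7 and C1, and the lactone `O=C1OCC[C:9]1=[CH2:5]` offers its exocyclic double bond between C9 and C5.

What happens to the bonds in between? C7-C3 drops to a single bond, C6-C1 drops to a single bond, and C9-C5 drops to a single bond. C3-C6 rises to a double bond. The bromine stays on C6. C9 already belongs to the lactone ring, so in the product `O=C1OCC[C@:9]12[CH2:7][CH:3]=[C:6](Br)[CH2:1][CH2:5]2` it is a spiro centre shared by two rings.

What does the saddle point look like? The reacting atoms form a ring of six atoms there, and the approach is exo. The saddle point and the minima on both sides were optimised at B3LYP-D3(BJ)/def2-SVP in the gas phase. Every other level named below is a single point on those geometries.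

How high is the barrier at the geometry's own level? A convention comes in here: unless something else is named, an energy here is an electronic energy at B3LYP-D3(BJ)/def2-SVP in the gas phase, and a barrier is counted from the separated molecules. The saddle point then stands for a 9.5 kcal/mol barrier in electronic energy above the separated molecules at B3LYP-D3(BJ)/def2-SVP in the gas phase. What is the energy of the whole step there? The cyclohexene comes with a -48.4 kcal/mol reaction energy in electronic energy between the separate, relaxed molecules of the two sides at B3LYP-D3(BJ)/def2-SVP in the gas phase.

What does the number become when the basis set alone is exchanged? The single points yield an 8.9 kcal/mol barrier in electronic energy above the separated molecules at B3LYP-D3(BJ)/6-31G(d)//B3LYP-D3(BJ)/def2-SVP in the gas phase. As for the shift, going from B3LYP-D3(BJ)/def2-SVP to B3LYP-D3(BJ)/6-31G(d)//B3LYP-D3(BJ)/def2-SVP, in electronic energy in the gas phase, moves the barrier, counted from the separated molecules, by 0.6 kcal/mol, which counts as about the same. The step as a whole has a -48.4 kcal/mol reaction energy in electronic energy between the separate, relaxed molecules of the two sides at B3LYP-D3(BJ)/6-31G(d)//B3LYP-D3(BJ)/def2-SVP in the gas phase.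

What does the third level say, the one with another functional and another basis set? For the step as a whole the single points yield a -49.5 kcal/mol reaction energy in electronic energy between the separate, relaxed molecules of the two sides at ωB97M-V/def2-TZVP//B3LYP-D3(BJ)/def2-SVP in the gas phase. For the saddle point they lead to a 16.6 kcal/mol barrier in electronic energy above the separated molecules at ωB97M-V/def2-TZVP//B3LYP-D3(BJ)/def2-SVP in the gas phase. Set against the geometry's own level, going from B3LYP-D3(BJ)/def2-SVP to ωB97M-V/def2-TZVP//B3LYP-D3(BJ)/def2-SVP, in electronic energy in the gas phase, raises the barrier, counted from the separated molecules, by 7.1 kcal/mol.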